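What barrier and what reaction energy belong to the step `CS[C:7]([O:2][C@@H:3](CC(=O)C(F)(F)F)[CH2:8]C)=[S:9]>>C/[CH:8]=[CH:3]/CC(=O)C(F)(F)F.CS[C:7](=[O:2])[SH:9]` at several levels of theory?

The ring in which the bonds change holds six atoms at the saddle point: H8, S9, C7, O2, C3 and C8. Around this ring H8-S9 forms, H8-C8 breaks and C3-O2 breaks. C8-C3 rises to a double bond, O2-C7 rises to a double bond, and C7-S9 drops to a single bond. On the left, C3 carries O2 and the chain that ends in the trifluoromethyl group, while C8 is a methylene carbon bearing a methyl group. The right side holds two molecules: an alkene whose double-bonded carbons are C8 and C3, and a small molecule in which C7 bears O2 as its carbonyl oxygen and S9 carries the former H8. The step drawn here, read from left to right, is a Chugaev elimination.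

Two things are open. How high does the saddle point stand above the reactant, and what separates the reactant from the two products? And what does each further level give for these same structures?

The saddle point and the minima on both sides were optimised at B3LYP-D3(BJ)/def2-SVP, and every other level is a single point on them. Unless the sentence names something else, read every energy as electronic energy at B3LYP-D3(BJ)/def2-SVP in the gas phase and every barrier as measured from the reactant at its lowest located minimum. The optimised saddle point carries a 36.6 kcal/mol barrier at B3LYP-D3(BJ)/def2-SVP in the gas phase, in electronic energy, above the reactant at its lowest located minimum. Between the two sides the calculation places a reaction energy of 17.1 kcal/mol at B3LYP-D3(BJ)/def2-SVP in the gas phase, in electronic energy, between the separate, relaxed molecules of the two sides.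

The first single point keeps the functional of the optimisation and takes another basis set. It yields a 37.8 kcal/mol barrier at B3LYP-D3(BJ)/6-31G(d)//B3LYP-D3(BJ)/def2-SVP in the gas phase, in electronic energy, above the reactant at its lowest located minimum. For the two sides it yields a reaction energy of 20.1 kcal/mol at B3LYP-D3(BJ)/6-31G(d)//B3LYP-D3(BJ)/def2-SVP in the gas phase, in electronic energy, between the separate, relaxed molecules of the two sides. From B3LYP-D3(BJ)/def2-SVP to B3LYP-D3(BJ)/6-31G(d)//B3LYP-D3(BJ)/def2-SVP the barrier, counted from the reactant at its lowest located minimum, rises by 1.2 kcal/mol; both barriers are in electronic energy in the gas phase.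

The second single point keeps that functional again, now with a third basis set. Here the saddle point carries a 34.8 kcal/mol barrier at B3LYP-D3(BJ)/def2-TZVP//B3LYP-D3(BJ)/def2-SVP in the gas phase, in electronic energy, above the reactant at its lowest located minimum. The two sides are separated by a reaction energy of 9.0 kcal/mol at B3LYP-D3(BJ)/def2-TZVP//B3LYP-D3(BJ)/def2-SVP in the gas phase, in electronic energy, between the separate, relaxed molecules of the two sides. From B3LYP-D3(BJ)/def2-SVP to B3LYP-D3(BJ)/def2-TZVP//B3LYP-D3(BJ)/def2-SVP the barrier, counted from the reactant at its lowest located minimum, falls by 1.8 kcal/mol; both barriers are in electronic energy in the gas phase.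

The last single point changes the functional and returns to the basis set of the first single point. The saddle point now carries a 46.8 kcal/mol barrier at M06-2X/6-31G(d)//B3LYP-D3(BJ)/def2-SVP in the gas phase, in electronic energy, above the reactant at its lowest located minimum. The two sides are separated by a reaction energy of 22.9 kcal/mol at M06-2X/6-31G(d)//B3LYP-D3(BJ)/def2-SVP in the gas phase, in electronic energy, between the separate, relaxed molecules of the two sides. From B3LYP-D3(BJ)/def2-SVP to M06-2X/6-31G(d)//B3LYP-D3(BJ)/def2-SVP the barrier, counted from the reactant at its lowest located minimum, rises by 10.2 kcal/mol; both barriers are in electronic energy in the gas phase.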